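What do the drawn structures alone tell? In `CC(C)O/[CH:4]=[CH:3]/[CH2:5][O:6][CH:9]=[CH2:8]` an isopropoxy group sits on C4, one end of the C3-C4 double bond. C3 carries the methylene C5, and C5 is bound to O6, which bears the vinyl unit C9 and C8. The product `CC(C)O[C@H:4]([CH2:8][CH:9]=[O:6])[CH:3]=[CH2:5]` has C4 bound to C8. The bond C8-C4 forms and O6-C5 breaks. C9-O6 rises to a double bond, as does C5-C3, while C8-C9 drops to a single bond, and so does C3-C4. At the transition state the reacting atoms make a ring of six atoms, a chair.

How high should the climb be? The forecaster reasoned that the isopropoxy oxygen conjugates with the alkene in the reactant and steadies it somewhat. It reasoned that C4 takes on partial positive or radical-like character on the way, which the neighbouring lone pair could spread out. The barrier was therefore expected to lie a little under that of the unsubstituted parent. For the reaction energy the forecaster argued that a new carbonyl group and a new carbon-carbon single bond should pay well, and that the lost enol-ether conjugation should take some of that back.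

A number needs its convention: barriers are counted from the reactant at its lowest located minimum; unless something else is named they are given in electronic energy, in the gas phase, at ωB97M-V/def2-TZVP//B3LYP-D3(BJ)/def2-SVP. The saddle point then stands at a barrier of 33.2 kcal/mol in electronic energy above the reactant at its lowest located minimum at ωB97M-V/def2-TZVP//B3LYP-D3(BJ)/def2-SVP in the gas phase. On the height of the climb, the blind forecast of 26.0 kcal/mol for the barrier in electronic energy above the reactant at its lowest located minimum at ωB97M-V/def2-TZVP//B3LYP-D3(BJ)/def2-SVP in the gas phase lies 7.2 kcal/mol under the calculated value. The blind forecast of -18.0 kcal/mol for the reaction energy in electronic energy between the separate, relaxed molecules of the two sides at ωB97M-V/def2-TZVP//B3LYP-D3(BJ)/def2-SVP in the gas phase lies 4.6 kcal/mol under the calculated value.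

Which kind of energy is meant? Zero-point energy is the vibrational energy that a molecule keeps even in its lowest vibrational state. With that term added, the calculation has a barrier of 31.5 kcal/mol in electronic energy with zero-point energy above the reactant at its lowest located minimum at ωB97M-V/def2-TZVP//B3LYP-D3(BJ)/def2-SVP in the gas phase. The next kind yields a barrier of 31.1 kcal/mol in enthalpy above the reactant at its lowest located minimum at ωB97M-V/def2-TZVP//B3LYP-D3(BJ)/def2-SVP in the gas phase. Then comes a barrier of 32.6 kcal/mol in free energy (harmonic, 1 atm) above the reactant at its lowest located minimum at ωB97M-V/def2-TZVP//B3LYP-D3(BJ)/def2-SVP in the gas phase. With the low modes treated otherwise, one obtains a barrier of 32.1 kcal/mol in free energy (low modes after Grimme, 1 atm) above the reactant at its lowest located minimum at ωB97M-V/def2-TZVP//B3LYP-D3(BJ)/def2-SVP in the gas phase. And with the other standard state? There it is a barrier of 32.6 kcal/mol in free energy (harmonic, 1 M) above the reactant at its lowest located minimum at ωB97M-V/def2-TZVP//B3LYP-D3(BJ)/def2-SVP in the gas phase.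

What remains is the level of theory: with the saddle point and the minima on both sides kept as optimised at B3LYP-D3(BJ)/def2-SVP, the barrier in electronic energy above the reactant at its lowest located minimum in the gas phase comes to 27.4 kcal/mol at B3LYP-D3(BJ)/def2-SVP, 29.8 kcal/mol at B3LYP/6-31G(d), 26.0 kcal/mol at B3LYP-D3(BJ)/6-31G(d), 26.0 kcal/mol at B3LYP-D3(BJ)/def2-TZVP and 33.2 kcal/mol at ωB97M-V/def2-TZVP. Against the geometry's own level, in electronic energy in the gas phase, the change from B3LYP-D3(BJ)/def2-SVP to B3LYP/6-31G(d)//B3LYP-D3(BJ)/def2-SVP raises the barrier, counted from the reactant at its lowest located minimum, by 2.4 kcal/mol. Likewise, in electronic energy in the gas phase, the change from B3LYP-D3(BJ)/def2-SVP to B3LYP-D3(BJ)/def2-TZVP//B3LYP-D3(BJ)/def2-SVP lowers the barrier, counted from the reactant at its lowest located minimum, by 1.4 kcal/mol.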